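What exactly is drawn? The two sides of the arrow read `c1c(c(ccc1)/[CH:5]=[CH:9]/C(=O)O[C@@H]1C[C@H](C)CC[C@H]1C(C)C)[N+]([O-])=O.[cH:7]1[cH:8]o[cH:3][cH:4]1>>C1C[C@@H](C)C[C@H]([C@@H]1C(C)C)OC([C@H:9]1[C@@H:5]([C@@H:8]2[CH:7]=[CH:4][C@H:3]1O2)c1ccccc1[N+]([O-])=O)=O`.

This is a Diels-Alder reaction.

In the substrate, C9 carries the ester group and is double-bonded to C5, and C5 carries the benzene ring with its nitro group. The furan offers C3 and C8, the two carbons bonded to its oxygen. In the product, C5-C8 and C9-C3 are new bonds, and that oxygen bridges C3 and C8. C9-C5 becomes a single bond, and C7-C4 is a double bond. Which questions come next? What is the barrier, and how long are C5-C8 and C9-C3 in the transition state?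

The forecaster saw the drawings, the bonds that change, the method and what was asked, but no number. The forecaster reasoned that the furan would have to give up the stabilisation of its ring, which should raise the barrier. The forecaster argued that the ester group should activate the alkene and that the second substituent on the alkene should add a little. It expected attraction between the furan and the nitroaryl and ester groups to take some back. It concluded with one figure for the barrier.

For the geometry, the forecaster reasoned that the ester group should polarise the alkene and make C5 the electrophilic end. It expected the nitroaryl group to pull the other way and to hinder approach to C5. The forecaster judged that these effects would reduce the unevenness without reversing it, because the planar ester should conjugate better than the twisted ring. It expected C5-C8 to be the shorter of the two new bonds and C9-C3 to stay clearly longer.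

What stands behind the numbers that answer this?

The neural network potential OrbMol v2 yielded both geometries and energies. The potential aims to copy ωB97M-V with def2-TZVPD. Geometries and energies both include a correction from a small network taught on like steps at the potential's target DFT level.

Gas-phase electronic energy is meant, measured from the isolated molecules.

How high, then, is the climb? The step comes with a barrier of 18.2 kcal/mol. The blind forecast of 20.0 kcal/mol for the barrier came out 1.8 kcal/mol too high. The barrier rests on a single starting conformer.

And what of the overall balance? The step has a reaction energy of -11.0 kcal/mol between the separate, relaxed molecules of the two sides.

Next comes the state of the bonds. Charges and Wiberg bond orders were computed with GFN2-xTB. How far have the new bonds come? They carry a bond order of 0.38 for C5-C8 at the saddle point and a bond order of 0.37 for C9-C3. What of the double bond of the substrate? The calculation shows a bond order of 1.38 for C9-C5. And the furan ring? Its carbons show a bond order of 1.28 for C8-C7, a bond order of 1.57 for C7-C4 and a bond order of 1.29 for C4-C3.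

What remains is distance. The product has C5-C8 at 1.57 Å in the path's last minimum and C9-C3 measuring 1.57 Å in the path's last minimum. Against those stands C5-C8 measuring 2.09 Å at the saddle point. The guess of 2.10 Å for C5-C8 came out 0.01 Å too long. The partner bond shows C9-C3 of length 2.11 Å at the transition state. The guess of 2.36 Å for C9-C3 lay 0.25 Å too long. The carbonyl group on the alkene lies away from the diene (exo), and the other approach is not told here.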